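In `CC[C:4](/[CH:7]=[N:8]/c1ccc(OC)cc1)=[N+:2]=[N-:1]>>CC[c:4]1[cH:7][n:8](-c2ccc(OC)cc2)[n:1][n:2]1`, one bond has to be made, N8-N1, between the terminal diazo nitrogen and the imine nitrogen that carries the methoxyphenyl group. No bond is drawn as breaking. C7-C4 gains double-bond character, and N8-C7 and C4-N2 drop to single bonds. The ethyl group stays on C4 and the aryl group stays on N8. The product has a five-membered ring.

As drawn, from left to right, this step is a ring closure of an alpha-diazoimine to a 1,2,3-triazole.

How high is the saddle point that separates the two minima? Which quantity is meant when its height is called the barrier, and how far does that number move with the kind of energy, the level and the medium?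

A number needs a convention first. Unless the sentence names something else, read every energy as electronic energy at ωB97M-V/def2-TZVP on geometries from B3LYP-D3(BJ)/def2-SVP in the gas phase and every barrier as measured from the minimum at the reactant end of the path. For the bare electronic energy, the calculation gives a barrier that comes to 9.0 kcal/mol in electronic energy above the minimum at the reactant end of the path at ωB97M-V/def2-TZVP//B3LYP-D3(BJ)/def2-SVP in the gas phase.

The kinds of energy now follow one another. Zero-point energy brings a barrier that comes to 8.7 kcal/mol in electronic energy with zero-point energy above the minimum at the reactant end of the path at ωB97M-V/def2-TZVP//B3LYP-D3(BJ)/def2-SVP in the gas phase. The thermal terms of the enthalpy lead to a barrier that comes to 8.1 kcal/mol in enthalpy above the minimum at the reactant end of the path at ωB97M-V/def2-TZVP//B3LYP-D3(BJ)/def2-SVP in the gas phase.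

The free energy of activation is the difference in Gibbs free energy between the saddle point and the starting minimum, the quantity that enters the rate constant of transition state theory.

The harmonic treatment of the vibrations yields a barrier that comes to 9.5 kcal/mol in free energy (harmonic, 1 atm) above the minimum at the reactant end of the path at ωB97M-V/def2-TZVP//B3LYP-D3(BJ)/def2-SVP in the gas phase. A change of standard state yields a barrier that comes to 9.5 kcal/mol in free energy (harmonic, 1 M) above the minimum at the reactant end of the path at ωB97M-V/def2-TZVP//B3LYP-D3(BJ)/def2-SVP in the gas phase. The treatment of low modes stands at a barrier that comes to 9.3 kcal/mol in free energy (low modes after Grimme, 1 atm) above the minimum at the reactant end of the path at ωB97M-V/def2-TZVP//B3LYP-D3(BJ)/def2-SVP in the gas phase. With both of these choices made, the step has a barrier that comes to 9.3 kcal/mol in free energy (low modes after Grimme, 1 M) above the minimum at the reactant end of the path at ωB97M-V/def2-TZVP//B3LYP-D3(BJ)/def2-SVP in the gas phase.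

The geometries can stay while the method for the energy changes. Side by side, on the geometries optimised at B3LYP-D3(BJ)/def2-SVP, the saddle point's and those of the minima on both sides, the barrier in electronic energy above the minimum at the reactant end of the path in the gas phase comes to 6.8 kcal/mol at B3LYP-D3(BJ)/def2-SVP, 7.0 kcal/mol at PBE0-D3(BJ)/def2-SVP, 8.1 kcal/mol at PBE0-D3(BJ)/def2-TZVP, 9.1 kcal/mol at ωB97X-D/6-311+G(d,p) and 9.0 kcal/mol at ωB97M-V/def2-TZVP. Taken one at a time, in electronic energy in the gas phase, the change from B3LYP-D3(BJ)/def2-SVP to PBE0-D3(BJ)/def2-SVP//B3LYP-D3(BJ)/def2-SVP moves the barrier, counted from the minimum at the reactant end of the path, by 0.2 kcal/mol: the two values count as about the same. For the larger basis, in electronic energy in the gas phase, the change from B3LYP-D3(BJ)/def2-SVP to PBE0-D3(BJ)/def2-TZVP//B3LYP-D3(BJ)/def2-SVP raises the barrier, counted from the minimum at the reactant end of the path, by 1.3 kcal/mol. As for the remaining functional, in electronic energy in the gas phase, the change from B3LYP-D3(BJ)/def2-SVP to ωB97X-D/6-311+G(d,p)//B3LYP-D3(BJ)/def2-SVP raises the barrier, counted from the minimum at the reactant end of the path, by 2.3 kcal/mol.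

The last variation is the surrounding medium. At B3LYP-D3(BJ)/def2-SVP, in electronic energy, a conductor-like polarizable continuum model of acetonitrile in place of the gas phase moves the barrier, counted from the minimum at the reactant end of the path, by 0.7 kcal/mol: the two values count as about the same. With the second model, at B3LYP-D3(BJ)/def2-SVP, in electronic energy, the SMD (solvation model based on density) continuum model of acetonitrile in place of the gas phase moves the barrier, counted from the minimum at the reactant end of the path, by 0.2 kcal/mol: the two values count as about the same. The other medium comes next: at B3LYP-D3(BJ)/def2-SVP, in electronic energy, a conductor-like polarizable continuum model of toluene in place of the gas phase moves the barrier, counted from the minimum at the reactant end of the path, by 0.4 kcal/mol: the two values count as about the same. Likewise, at B3LYP-D3(BJ)/def2-SVP, in electronic energy, the SMD (solvation model based on density) continuum model of toluene in place of the gas phase moves the barrier, counted from the minimum at the reactant end of the path, by 0.3 kcal/mol: the two values count as about the same.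

The path also shows a reaction energy of -21.3 kcal/mol in electronic energy between the minima at the two ends of the path at B3LYP-D3(BJ)/def2-SVP in the gas phase. The step ends with a reaction energy of -26.7 kcal/mol in electronic energy between the minima at the two ends of the path at ωB97M-V/def2-TZVP//B3LYP-D3(BJ)/def2-SVP in the gas phase.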